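`CC(C)O[C@H:11]1[CH2:3][C@@H:2]2[CH:6]=[CH:9][C@H:4]1[CH:8]=[CH:5]2`

On the bicycle as drawn, an isopropoxy group sits on C11 through its oxygen. That oxygen is the only atom in the molecule other than carbon and hydrogen, and its group stands on one of the two carbons that must leave. C11 is bonded to the bridgehead C4 and to the methylene C3, and C3 runs on to the other bridgehead, C2. Two further bridges link C2 and C4, one through C6 and C9, the other through C5 and C8, and each of them carries a carbon-carbon double bond.

Here is the whole step with the labels on: `CC(C)O[C@H:11]1[CH2:3][C@@H:2]2[CH:6]=[CH:9][C@H:4]1[CH:8]=[CH:5]2>>CC(C)O[CH:11]=[CH2:3].[cH:2]1[cH:6][cH:9][cH:4][cH:8][cH:5]1`.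

Two bonds break, C2-C3 and C4-C11. C11-C3 rises to a double bond, and this two-carbon fragment leaves with the isopropoxy group still on it. The remaining carbons end up as benzene.

The step drawn here, read from left to right, is a retro-Diels-Alder loss of an alkene from a bicyclooctadiene to an arene.

How high is the pass on the way there? When a colleague quotes the barrier of this one saddle point, which number is meant? Does the kind of energy move that number, and in which direction?

Before any number, the terms: here the level is ωB97M-V/def2-TZVP//B3LYP-D3(BJ)/def2-SVP in the gas phase, energies are told in electronic energy and a barrier is measured from the reactant at its lowest located minimum, save where something else is named.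

The starting figure for this saddle point is a barrier that comes to 35.3 kcal/mol above the reactant at its lowest located minimum, in electronic energy at ωB97M-V/def2-TZVP//B3LYP-D3(BJ)/def2-SVP in the gas phase.

Zero-point energy is the vibrational energy a molecule keeps even in its lowest vibrational state. Counting it in, the saddle point has a barrier that comes to 32.7 kcal/mol above the reactant at its lowest located minimum, in electronic energy with zero-point energy at ωB97M-V/def2-TZVP//B3LYP-D3(BJ)/def2-SVP in the gas phase. At B3LYP-D3(BJ)/def2-SVP in the gas phase, electronic energy with zero-point energy in place of electronic energy lowers the barrier, counted from the reactant at its lowest located minimum, by 2.6 kcal/mol.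

Moving on to enthalpy, the calculation has a barrier that comes to 33.2 kcal/mol above the reactant at its lowest located minimum, in enthalpy at ωB97M-V/def2-TZVP//B3LYP-D3(BJ)/def2-SVP in the gas phase. At B3LYP-D3(BJ)/def2-SVP in the gas phase, enthalpy in place of electronic energy lowers the barrier, counted from the reactant at its lowest located minimum, by 2.1 kcal/mol.

For free energy in the harmonic treatment, the climb comes out as a barrier that comes to 32.2 kcal/mol above the reactant at its lowest located minimum, in free energy (harmonic, 1 atm) at ωB97M-V/def2-TZVP//B3LYP-D3(BJ)/def2-SVP in the gas phase. Treating the low modes after Grimme gives a barrier that comes to 32.2 kcal/mol above the reactant at its lowest located minimum, in free energy (low modes after Grimme, 1 atm) at ωB97M-V/def2-TZVP//B3LYP-D3(BJ)/def2-SVP in the gas phase.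

The standard state is the last thing to change. With harmonic modes the climb is a barrier that comes to 32.2 kcal/mol above the reactant at its lowest located minimum, in free energy (harmonic, 1 M) at ωB97M-V/def2-TZVP//B3LYP-D3(BJ)/def2-SVP in the gas phase. With the low modes after Grimme it is a barrier that comes to 32.2 kcal/mol above the reactant at its lowest located minimum, in free energy (low modes after Grimme, 1 M) at ωB97M-V/def2-TZVP//B3LYP-D3(BJ)/def2-SVP in the gas phase.

Where does the count start? All of these figures start from the reactant at its lowest located minimum. The path has a starting point of its own, the minimum at its reactant end, and from that minimum the calculation has a barrier that comes to 35.3 kcal/mol above the minimum at the reactant end of the path, in electronic energy at ωB97M-V/def2-TZVP//B3LYP-D3(BJ)/def2-SVP in the gas phase.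

And where does the step lead? The step has a reaction energy that comes to -8.1 kcal/mol between the minima at the two ends of the path, in electronic energy at ωB97M-V/def2-TZVP//B3LYP-D3(BJ)/def2-SVP in the gas phase. The path shows a reaction energy that comes to -13.9 kcal/mol between the minima at the two ends of the path, in electronic energy at B3LYP-D3(BJ)/def2-SVP in the gas phase.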